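`C[BH-:9](C)[O+:7]=[C:3](C1CC1)C1CC1`

Two methyl groups and a hydrogen, H9, sit on the boron atom B9, two cyclopropyl groups sit on the carbon atom C3, and the oxygen atom O7 stands between these two centres: `C[BH-:9](C)[O+:7]=[C:3](C1CC1)C1CC1>>C[B:9](C)[O:7][CH:3](C1CC1)C1CC1`. As drawn, from left to right, this step is a hydride shift from boron to carbon in the Lewis adduct of a borane and a carbonyl compound.

The borane part and the carbonyl part are joined in the reactant through the bond between B9 and O7. B9 has four neighbours there, namely the two methyl carbons, H9 and O7, and it carries a formal negative charge. O7 has two neighbours, B9 through a single bond and C3 through a double bond, and it carries a formal positive charge. C3 has three neighbours, O7 and one carbon of each cyclopropyl group, and it bears no hydrogen. Each cyclopropyl group is a three-membered carbon ring, joined to the rest of the molecule through one of its carbons. As drawn, every bond that changes lies among B9, O7, C3 and H9. B9 and C3 are not bonded to each other in the reactant, so H9 passes from one end of the chain of B9, O7 and C3 to the other. The B9-H9 bond breaks and the H9-C3 bond forms. C3-O7 drops to a single bond. B9-O7 is drawn as a single bond on both sides of the arrow. The product is neutral, with both formal charges gone. Its new bond is H9-C3: C3 now bears the former H9, O7 and the two cyclopropyl groups, and B9 now bears the two methyl groups and O7.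

Both barriers are electronic energies in the gas phase, counted from the reactant at its lowest located minimum, on geometries from B3LYP-D3(BJ)/def2-SVP. This step's barrier is 14.0 kcal/mol at M06-2X/def2-TZVP and 14.4 kcal/mol at ωB97M-V/def2-TZVP: it moves by +0.4 kcal/mol. Eight of ten of the 30 steps of its class computed alike show a move between -0.2 kcal/mol and +0.5 kcal/mol, with a median of +0.1 kcal/mol: this step lies inside that span. Between M06-2X/def2-TZVP and ωB97M-V/def2-TZVP the class's median move is small, +0.1 kcal/mol: on a next step of this class computed alike it is the allowance that counts: 0.4 kcal/mol around the barrier at M06-2X/def2-TZVP with the median added, as in eight of ten or more of these steps. Held against this step: the sum, 14.1 kcal/mol, lies 0.3 kcal/mol from the barrier at ωB97M-V/def2-TZVP, 14.4 kcal/mol: inside the allowance.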